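`C[C@:7]1(c2ccccc2)[CH2:2][CH:5]=[N:4]1`

A methyl group and a phenyl group both sit on C7, the saturated ring carbon bonded to N4, while C2 next to it bears two hydrogens and C5 bears one. N4 carries neither a hydrogen nor any substituent outside the ring. The step as drawn is `C[C@:7]1(c2ccccc2)[CH2:2][CH:5]=[N:4]1>>C/[C:7](c1ccccc1)=[N:4]/[CH:5]=[CH2:2]`. The step drawn here, read from left to right, is a four-electron ring opening of a 1-azetine.

The reactant is a four-membered ring, taken round in the order C7, C2, C5, N4. Inside it, C5 and N4 share the one double bond, and C2-C7, C2-C5 and N4-C7 are drawn as single bonds. C7 holds four different groups, namely methyl, phenyl, C2 and N4, and the reactant is drawn with a defined configuration at that centre. Neither structure carries a formal charge.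

Read from left to right, C2-C7 breaks, and no pair of atoms becomes newly bonded. C2-C5 rises to a double bond. N4-C7 rises to a double bond. C5-N4 drops to a single bond. The methyl and phenyl groups stay on C7, and the hydrogens stay on C2 and C5; the six carbons of the phenyl group are untouched by any of these changes.

The product is an open chain running C7, N4, C5, C2, with its ends at the two atoms of the broken bond and a double bond on either side of the N4 to C5 link. C2 is now a terminal methylene end, and C7, with its methyl and phenyl groups, is no longer a stereocentre.

B3LYP-D3(BJ)/def2-SVP, gas phase, for energies, geometries and harmonic frequencies alike; in this class one molecule passes through the saddle point, and both barriers count from the reactant at its lowest located minimum. Added here is the change in zero-point energy, the energy that a molecule's vibrations keep even at absolute zero. The barrier goes from 32.9 kcal/mol in electronic energy to 30.8 kcal/mol with zero-point energy: by -2.1 kcal/mol. In the 329 reactions counted for this class the median correction is -1.8 kcal/mol, four in five from -2.1 kcal/mol to -1.5 kcal/mol. What to try on a further reaction of the class: take off 1.8 kcal/mol, allow a margin of 0.3 kcal/mol; at least four cases in five stayed inside that. Here: 32.9 kcal/mol less 1.8 kcal/mol leaves 31.1 kcal/mol, against 30.8 kcal/mol computed: 0.3 kcal/mol apart, inside the margin.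

How often such an estimate holds was counted on some computed cases of the class; for further cases it may hold less often.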